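`CC1([C@H]2[C@H]3[C@@H](O1)C=C(C[OH:8])[C@]1([C@@]43[C@]3(CCC[C@@H]42)[C@H]1OC(C)(O3)C)O)C.c1[n+:3]([C:9](=O)C)cn(C)c1.O=C(C(C)C)[O-:5]`

The bonds to account for are O8-C9 and H8-O5, which have to be made, and C9-N3 and O8-H8, which have to be broken, in this step: `CC1([C@H]2[C@H]3[C@@H](O1)C=C(C[OH:8])[C@]1([C@@]43[C@]3(CCC[C@@H]42)[C@H]1OC(C)(O3)C)O)C.c1[n+:3]([C:9](=O)C)cn(C)c1.O=C(C(C)C)[O-:5]>>O[C@@]12C(=C[C@H]3[C@@H]4[C@@H]([C@H]5CCC[C@@]6([C@]425)[C@H]1OC(C)(O6)C)C(C)(C)O3)C[O:8][C:9](=O)C.[OH:5]C(C(C)C)=O.c1cn(C)c[n:3]1`. The step is an acyl transfer from an acyl imidazolium ion to an alcohol, with a carboxylate taking the proton.

What do the drawn structures offer at those four bonds? O8 is the oxygen of a hydroxymethyl group, and that group stands on a carbon of a ring double bond. The neighbouring ring carbon carries a second hydroxyl group, which the product keeps. The drawing therefore names the reacting oxygen, and what has to be asked concerns the transition state. C9 is the carbonyl carbon of the acetyl group, bonded to its methyl group, its oxygen and N3. N3 bears the positive formal charge of the acetyl methylimidazolium. That cation's ring holds five atoms, two of them nitrogen, and the other nitrogen bears a methyl group. O5 is a carboxylate oxygen of the isobutyrate and bears the negative formal charge. H8 sits on O8 in the substrate. On the product side, O8 carries the acetyl group, O5 carries the former H8, and N3 is a neutral ring nitrogen.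

Three partners meet at one saddle point, and the drawing gives none of its dimensions. How close are O8 and C9 there, and how close are C9 and N3? The optimised structure shows an O8-C9 separation of 1.82 Å at the saddle point and C9-N3 at 1.52 Å in the transition structure. A length means something only beside its reference, and the references here are C9-N3 at 1.45 Å at the reactant end and O8-C9 at 1.36 Å in the path's last minimum.

And where does H8 stand between O8 and O5? The same structure holds it with O8-H8 of length 1.17 Å at the transition state and H8-O5 at 1.25 Å at the saddle point. Its references are O8-H8 at 0.99 Å at the path's reactant end and H8-O5 at 0.98 Å at the end of the path.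

How much bonding do these lengths stand for? In what follows, GFN2-xTB yielded the bond orders, of Wiberg's kind. At the carbon, the calculation shows an O8-C9 bond order of 0.41 at the transition state beside a C9-N3 bond order of 0.81. At the proton, it has an H8-O5 bond order of 0.38 beside an O8-H8 bond order of 0.45.

What remains to be known is the cost. For the energies, the scale is gas-phase electronic energy, from the minimum on the reactant side; in that minimum the molecules form a single complex. A neural network potential named OrbMol v2 provided energies and coordinates. The potential approximates ωB97M-V/def2-TZVPD. Every electronic energy includes a correction from a small network trained on similar steps at the potential's target DFT level. How high is the saddle point? The climb comes out as a barrier of 14.3 kcal/mol. And where does the step finish? For the products, the computation returns a reaction energy of -13.0 kcal/mol between the path's two minima, the products staying together as one complex. The start is one located arrangement of the partners, in one conformer, which need not be the lowest. Electronic energies include no zero-point energy, and a hydrogen moves in this step. Not drawn is a hydrogen bond at the start and at the transition state, from a hydroxyl hydrogen of the substrate to O5. At the end of this path the imidazole has left the carbon; a shallow tetrahedral adduct on the way is not ruled out at the reference level.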